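What does it take, in geometry and in energy, to go from left to right in `CC(C)(C)c1cn[c:3]([O:5]/[CH:1]=[N:2]/C)nc1>>CC(C)(C)c1cn[c:3]([N:2](C)[CH:1]=[O:5])nc1`?

Let me start with the forecaster who tried this blind. It could see the structures, the bonds that change, the level, the medium and what was asked, and it could see no number of the calculation. So take the drawing as your starting point too.

As drawn, from left to right, this step is a Chapman rearrangement.

On the left, C3 is a ring carbon between the two nitrogens of a six-membered ring, and it carries O5. O5 is joined to C1, C1 is double-bonded to N2, and N2 bears a methyl group. A tert-butyl group stands on the ring carbon across from C3. Going to the right, C3-N2 forms and C3-O5 breaks, while O5-C1 rises to a double bond and C1-N2 drops to a single bond. N2 ends up joined to the ring, the methyl group and C1.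

Now follow the forecaster's thinking. The forecaster reasoned that N2 would displace O5 at C3 within the one molecule. It reasoned that C3 should be strongly electrophilic because the two ring nitrogens would withdraw electron density from it. The forecaster expected that to lower the barrier. It expected the cyclic geometry of the shift and the poor overlap of the N2 lone pair with the ring pi system to outweigh that help. Both partial bonds were expected to be long and roughly balanced at the saddle point. The forecaster expected C3-N2 to be the longer of the two because N2 would approach in an awkward geometry. The forecaster judged the transition state to be central.

Now turn to the calculation. Its saddle point has a single imaginary frequency of 526i cm-1. What happens on the oxygen side of the shift? The computed path has C3-O5 at 1.38 Å at the reactant end of the path and C3-O5 at 1.67 Å at the transition state. The forecast of 1.85 Å for C3-O5 is 0.18 Å longer than the calculated value.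

And on the nitrogen side? The optimised structure has C3-N2 at 1.80 Å. The forecast of 1.95 Å for C3-N2 is 0.15 Å longer than the calculated value and counts as a hit. The product has C3-N2 at 1.40 Å at the product end of the path.

Distances are one yardstick and bonding is another: by bond order is meant the Wiberg bond order in the IAO basis, by charge the IAO charge, at B3LYP-D3(BJ)/def2-SVP. At the saddle point, the two bonds on the ring carbon show a C3-N2 bond order of 0.51 at the transition state and a C3-O5 bond order of 0.57. Inside the chain of O5, C1 and N2 we find an O5-C1 bond order of 1.29 and a C1-N2 bond order of 1.60. How does that compare with the two ends of the path? C3-N2 has covered 47% of the way to its product bond order, and C3-O5 has covered 40% of the way to its product bond order. On average the two forming and breaking bonds stand at 43% of their change in bond order, with a synchronicity of 0.92 at the transition state. The blind forecast that the transition state would be central holds: this is a central transition state.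

Next, look at the charges on the two atoms that trade places at C3. For the oxygen, the calculation has -0.31 e on O5 at the reactant end of the path and -0.37 e on O5 at the transition state. For the nitrogen, it has -0.32 e on N2 at the reactant end of the path and -0.21 e on N2 at the transition state.

That leaves the question of energy. The setting, unless another is named: electronic energy, ωB97M-V/def2-TZVP//B3LYP-D3(BJ)/def2-SVP, the gas phase, with a barrier measured from the reactant at its lowest located minimum. The two ends of the step are separated by a reaction energy that comes to -23.9 kcal/mol between the reactant and the product, each at its lowest located minimum, in electronic energy at ωB97M-V/def2-TZVP//B3LYP-D3(BJ)/def2-SVP in the gas phase.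

Two continuum models of a surrounding medium come into the picture next. The barrier, counted from the reactant at its lowest located minimum, falls by 1.6 kcal/mol on the way from the gas phase into the SMD (solvation model based on density) continuum model of acetonitrile, at B3LYP-D3(BJ)/def2-SVP, in electronic energy. The barrier, counted from the reactant at its lowest located minimum, falls by 1.3 kcal/mol on the way from the gas phase into the SMD (solvation model based on density) continuum model of toluene, at B3LYP-D3(BJ)/def2-SVP, in electronic energy.

Now for the height of the climb itself. With the saddle point and the minima on both sides kept as optimised at B3LYP-D3(BJ)/def2-SVP, the barrier in electronic energy above the reactant at its lowest located minimum in the gas phase comes to 35.3 kcal/mol at B3LYP-D3(BJ)/def2-SVP, 39.2 kcal/mol at M06-2X/def2-TZVP, 34.0 kcal/mol at PBE0-D3(BJ)/def2-TZVP, 35.9 kcal/mol at ωB97X-D/def2-SVP and 36.7 kcal/mol at ωB97M-V/def2-TZVP. The blind forecast of 32.0 kcal/mol for the barrier in electronic energy above the reactant at its lowest located minimum at ωB97M-V/def2-TZVP//B3LYP-D3(BJ)/def2-SVP in the gas phase lies 4.7 kcal/mol under the calculated value.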